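`C/[CH:5]=[CH:1]/[CH2:9][CH2:8]/[CH:2]=[CH:4]/c1cccc(F)c1`

What happens to this fluorinated diene as it rearranges, and how high is the climb along the way? Let us take it slowly, starting from the drawing.

C5 carries the methyl group and is double-bonded to C1. C4 carries the fluorophenyl ring and is double-bonded to C2. C1 is joined to C9 and C2 is joined to C8, while C9 and C8 are methylene carbons joined to each other. So a chain of six carbons runs from C5 to C4, with a substituent on each of its two outer carbons and only hydrogen on the four carbons between them.

Here is the step as drawn: `C/[CH:5]=[CH:1]/[CH2:9][CH2:8]/[CH:2]=[CH:4]/c1cccc(F)c1>>C[C@H:5]([CH:1]=[CH2:9])[C@@H:4](c1cccc(F)c1)[CH:2]=[CH2:8]`.

As drawn, from left to right, this step is a Cope rearrangement.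

Reading the two sides against each other, C5-C4 forms and C9-C8 breaks. C1-C9 rises to a double bond, and C8-C2 rises to a double bond. C5-C1 drops to a single bond, and C2-C4 drops to a single bond. At the transition state the reacting atoms form a ring of six atoms, in the boat shape.

Now think ahead of any number. The forecaster reasoned that the cyclic array of electrons would couple the two bond changes, so C9-C8 and C5-C4 should change together. The forecaster expected the aryl group on C4 and the methyl group on C5 to push the transition state slightly toward the bond-forming side. The forecaster judged that this push would be too weak to split the path, and it expected a central transition state reached in a single smooth stage. The forecaster reasoned that the boat would raise the barrier, while the aryl group should lower it somewhat.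

With that in mind, we can turn to the calculation. The setting, unless another is named: electronic energy, B3LYP-D3(BJ)/def2-SVP, the gas phase, with a barrier measured from the minimum at the reactant end of the path. The charges are IAO charges and the bond orders are of Wiberg's kind, in the IAO basis.

Look at C5-C4 and C9-C8 on the way up: 25% into the stretch of the path in which the bonds change, the electronic energy at B3LYP-D3(BJ)/def2-SVP in the gas phase stands at 31.2 kcal/mol above the minimum at the reactant end of the path; C5-C4 is 2.59 Å long (bond order 0.09), C9-C8 is 2.06 Å long (0.66).

Where does the transition state lie? 52% of the stretch of the path in which the bonds change lies before the transition state. The blind forecast that the transition state would be central holds: the two forming and breaking bonds have made 54% of their change in bond order at the transition state, on average: by that measure (under 40% early, over 60% late) it is central; where it lies on the way, in per cent of the stretch, is another measure.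

How high is the climb to that point? The calculation gives a barrier of 47.2 kcal/mol above the minimum at the reactant end of the path, in electronic energy at ωB97M-V/def2-TZVP//B3LYP-D3(BJ)/def2-SVP in the gas phase. Its companion figure is a barrier of 39.2 kcal/mol above the minimum at the reactant end of the path, in electronic energy at B3LYP-D3(BJ)/def2-SVP in the gas phase. The blind forecast of 38.0 kcal/mol for the barrier in electronic energy above the minimum at the reactant end of the path at B3LYP-D3(BJ)/def2-SVP in the gas phase proved 1.2 kcal/mol too low, which counts as a hit.

Do the two bonds change together, or one after the other? The blind forecast that the two bonds would change together along the path does not hold: along the path C9-C8 changes before C5-C4. In numbers, C9-C8 is half changed at 36% of the stretch of the path in which the bonds change. Likewise, C5-C4 is half changed at 62% of that stretch. The blind forecast that the path would run in one stage holds: the path has a single stage.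

Then look at C5-C4 and C9-C8 once more: 96% into the stretch of the path in which the bonds change, the electronic energy at B3LYP-D3(BJ)/def2-SVP in the gas phase stands at 25.2 kcal/mol above the minimum at the reactant end of the path; C5-C4 is 1.76 Å long (bond order 0.83), C9-C8 is 2.83 Å long (0.02).

From the point at 96% of that stretch the energy has 17.3 kcal/mol yet to fall to the minimum at the product end of the path. The whole step comes with a 7.9 kcal/mol reaction energy between the minima at the two ends of the path, in electronic energy at B3LYP-D3(BJ)/def2-SVP in the gas phase.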